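Start from the structures as drawn. The diene `[CH2:8]=[CH:1][C:4](=[CH2:5])C` carries a methyl group on C4, an inner carbon of its four-carbon chain; C1 is the other inner carbon, and C8 and C5 are the two methylene ends. The alkene `[CH2:3]=[C:2](Cl)C(=O)OC` has a chlorine atom and a methyl ester group on C2, while C3 is a plain methylene end.

Which bonds must change to reach `COC(=O)[C@]1(Cl)CCC=C(C)C1`? The labelled reaction is `C[C:4]([CH:1]=[CH2:8])=[CH2:5].COC(=O)[C:2](Cl)=[CH2:3]>>COC(=O)[C@@:2]1(Cl)[CH2:5][C:4](C)=[CH:1][CH2:8][CH2:3]1`. C8-C3 forms and C5-C2 forms, so a six-membered carbon ring closes in the product. C8-C1, C4-C5 and C3-C2 each drop to a single bond, and C1-C4 rises to a double bond. In the product C2 bears four different groups: the chlorine, the ester, C5 and C3.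

What does the saddle point look like? In the optimised structure the reacting atoms form a ring of six atoms, the diene is s-cis and the approach is endo. Saddle point and minima were all optimised at B3LYP-D3(BJ)/def2-SVP in the gas phase; every other level is a single point on those geometries.

How high is the barrier at the geometry's own level? A convention comes before any energy: barriers are counted from the separated molecules; unless something else is named they are given in electronic energy, in the gas phase, at B3LYP-D3(BJ)/def2-SVP. On that footing the calculation finds a 9.0 kcal/mol barrier in electronic energy above the separated molecules at B3LYP-D3(BJ)/def2-SVP in the gas phase. The step ends with a reaction energy of -50.1 kcal/mol in electronic energy between the separate, relaxed molecules of the two sides at B3LYP-D3(BJ)/def2-SVP in the gas phase.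

What does the other small basis set give under the same functional? The single points yield an 8.9 kcal/mol barrier in electronic energy above the separated molecules at B3LYP-D3(BJ)/6-31G(d)//B3LYP-D3(BJ)/def2-SVP in the gas phase. As for the shift, going from B3LYP-D3(BJ)/def2-SVP to B3LYP-D3(BJ)/6-31G(d)//B3LYP-D3(BJ)/def2-SVP, in electronic energy in the gas phase, moves the barrier, counted from the separated molecules, by 0.1 kcal/mol, which counts as about the same. Alongside it stands a reaction energy of -49.9 kcal/mol in electronic energy between the separate, relaxed molecules of the two sides at B3LYP-D3(BJ)/6-31G(d)//B3LYP-D3(BJ)/def2-SVP in the gas phase.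

What does the second functional give with the geometry's basis set? Here the result is a 7.1 kcal/mol barrier in electronic energy above the separated molecules at PBE0-D3(BJ)/def2-SVP//B3LYP-D3(BJ)/def2-SVP in the gas phase. Against the geometry's own level, going from B3LYP-D3(BJ)/def2-SVP to PBE0-D3(BJ)/def2-SVP//B3LYP-D3(BJ)/def2-SVP, in electronic energy in the gas phase, lowers the barrier, counted from the separated molecules, by 1.9 kcal/mol. For the whole step the computed value is a reaction energy of -59.9 kcal/mol in electronic energy between the separate, relaxed molecules of the two sides at PBE0-D3(BJ)/def2-SVP//B3LYP-D3(BJ)/def2-SVP in the gas phase.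

And with the triple-zeta basis set? The same geometries now carry a 10.9 kcal/mol barrier in electronic energy above the separated molecules at PBE0-D3(BJ)/def2-TZVP//B3LYP-D3(BJ)/def2-SVP in the gas phase. In this case going from B3LYP-D3(BJ)/def2-SVP to PBE0-D3(BJ)/def2-TZVP//B3LYP-D3(BJ)/def2-SVP, in electronic energy in the gas phase, raises the barrier, counted from the separated molecules, by 1.9 kcal/mol. The product side comes with a reaction energy of -52.6 kcal/mol in electronic energy between the separate, relaxed molecules of the two sides at PBE0-D3(BJ)/def2-TZVP//B3LYP-D3(BJ)/def2-SVP in the gas phase.

What does the third functional give? The saddle point stands at an 18.0 kcal/mol barrier in electronic energy above the separated molecules at ωB97X-D/def2-TZVP//B3LYP-D3(BJ)/def2-SVP in the gas phase. The step closes with a reaction energy of -48.7 kcal/mol in electronic energy between the separate, relaxed molecules of the two sides at ωB97X-D/def2-TZVP//B3LYP-D3(BJ)/def2-SVP in the gas phase. Measured against the starting level, going from B3LYP-D3(BJ)/def2-SVP to ωB97X-D/def2-TZVP//B3LYP-D3(BJ)/def2-SVP, in electronic energy in the gas phase, raises the barrier, counted from the separated molecules, by 9.0 kcal/mol.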